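`C=CC[N+:7](=[CH2:9])[O-:1].CC[C:2](C)=[CH2:8]`

One group separates the two reactions: C2 of the alkene carries an ethyl group in `[CH2:8]=[C:2](C)CC` and an acetamido group in `[CH2:8]=[C:2](C)NC(C)=O`, and everything else stays as it is. C2 also carries a methyl group in both alkenes, and C8 is a methylene end in both. Each alkene meets the same partner, `C=CC[N+](=C)[O-]`, and the ethyl member is drawn in full as `C=CC[N+:7](=[CH2:9])[O-:1].CC[C:2](C)=[CH2:8]>>C=CC[N:7]1[CH2:9][C@@:2](C)(CC)[CH2:8][O:1]1`. Two bonds form, C9-C2 and O1-C8, and they close a five-membered ring of N7, C9, C2, C8 and O1. In the same step C9-N7 drops to a single bond, and C2-C8 drops to a single bond. The varied group therefore stands on an atom that gains a bond. How high is the barrier with each group? How far has each new bond come at the transition state, and where does each path end?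

The level is ωB97M-V/def2-TZVP//B3LYP-D3(BJ)/def2-SVP in the gas phase, the energies are given in electronic energy and a barrier is counted from the complex of the two partners, unless something else is named. For the barrier, from the ethyl member to the acetamido member the barrier in electronic energy above the complex of the two partners at ωB97M-V/def2-TZVP//B3LYP-D3(BJ)/def2-SVP in the gas phase goes up by 3.0 kcal/mol, from 21.0 kcal/mol to 24.0 kcal/mol.

The transition state of each member is exo, with methyl as the reference group on the alkene, and the reacting atoms form a ring of five atoms. Along the path, the transition state is central in both members. Progress of the bonds comes next, and bond orders are Wiberg bond orders in the IAO basis, at B3LYP-D3(BJ)/def2-SVP. Attention goes to C9-C2, the bond at the carbon that carries the varied group, and then to O1-C8. The two members are about the same in the mean share of their change in bond order that the two forming bonds have made, the share of its change in bond order that C9-C2 has made, the share of its change in bond order that O1-C8 has made and the synchronicity, all at the transition state. Bond against bond, at the transition state of the acetamido member, C9-C2 and O1-C8 are about equally far along.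

Each path ends at a ring product, `C=CCN1C[C@@](C)(CC)CO1` for the ethyl member and `C=CCN1C[C@@](C)(NC(C)=O)CO1` for the acetamido member. For these two end points, the reaction energy in electronic energy between the minima at the two ends of the path at ωB97M-V/def2-TZVP//B3LYP-D3(BJ)/def2-SVP in the gas phase for the ethyl member, -28.4 kcal/mol, is lower than that for the acetamido member, -21.9 kcal/mol. One further pair of barriers comes from the method used for the geometries. In the calculation, the ethyl member has a 16.8 kcal/mol barrier in electronic energy above the complex of the two partners at B3LYP-D3(BJ)/def2-SVP in the gas phase for the ethyl member, and the acetamido member has a 22.1 kcal/mol barrier in electronic energy above the complex of the two partners at B3LYP-D3(BJ)/def2-SVP in the gas phase for the acetamido member.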